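Bonds first, in `Fc1ccc([C:8](=[CH2:2])[N-:3][N+:9]#[C:6]c2ccccc2)cc1>>Fc1ccc([C:8]2=[N:3][N:9]=[C:6](c3ccccc3)[CH2:2]2)cc1`: C6-C2 has to be made, tying the two ends of an open chain together into a ring, while C8-C2 drops to a single bond, N3-C8 rises to a double bond, and C6-N9 goes from a triple to a double bond. No bond has to break outright. The starting material is neutral overall, but it carries a pair of formal charges inside the chain: the negative one on N3 and the positive one on N9. Reading along the chain from one end, C6 carries a plain phenyl ring and is triple-bonded to N9. N9 is joined to N3, and N3 to C8. C8 bears a phenyl ring with a fluorine para to the point of attachment, and it is double-bonded to C2, a methylene end with two hydrogens. For a synthetic chemist, then, this is a ring closure that needs one new carbon-carbon bond and no other reagent. The product is a neutral ring of five atoms with no formal charges left. C2 keeps its two hydrogens and now stands between C6 and C8 as the one ring carbon with no double bond.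

The numbers of 34 reactions of our own computing, each, as drawn, a 1,5-electrocyclisation of an N-vinyl nitrile imine, stand together on a card (a summary in numbers, counted over reactions of one class) of this reaction's class; these reactions all start from an N-vinyl nitrile imine with phenyl on the nitrile carbon and a group on the vinyl carbon that bears nitrogen. A barrier counts from the minimum at the reactant end of the path; all energies are electronic, at ωB97M-V/def2-TZVP//B3LYP-D3(BJ)/def2-SVP in the gas phase. 13.3 kcal/mol is the card's median barrier, and 11.8 kcal/mol to 14.4 kcal/mol holds eight of ten of its barriers. How far the median of the others carries as an estimate, the members show: left out in turn and given it, they are missed by 0.8 kcal/mol on the mean; for 91% of them it lies within two kcal/mol. The estimate for this reaction is 13.3 kcal/mol: the median of the members beside it. Calculated, this reaction's barrier is 12.7 kcal/mol. This reaction's barrier falls inside the span of eight of ten of the card's barriers. The estimate stands 0.6 kcal/mol too high, which is smaller than the 0.8 kcal/mol that the card errs by on the mean. At the saddle point, in eight of ten of the card's reactions C6-C2 measures between 2.39 Å and 2.45 Å; the card's estimate is 2.41 Å, the calculated length 2.42 Å.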